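`FC(F)(F)[C:5]1=[CH:6][CH2:4][N:1]=[N:9][CH2:7]1`

Two bonds have to break, C4-N1 and C7-N9, in the reaction `FC(F)(F)[C:5]1=[CH:6][CH2:4][N:1]=[N:9][CH2:7]1>>FC(F)(F)[C:5]([CH:6]=[CH2:4])=[CH2:7].[N:1]#[N:9]`. The step drawn here, read from left to right, is a retro-Diels-Alder loss of dinitrogen from a 3,6-dihydropyridazine to a diene. The reactant `FC(F)(F)[C:5]1=[CH:6][CH2:4][N:1]=[N:9][CH2:7]1` is a six-membered ring of four carbons and two nitrogens, read around as C5, C6, C4, N1, N9, C7. Its two nitrogens are joined by the double bond N9-N1, and each carries one ring carbon besides: C4 on N1, C7 on N9. Both of these carbons are methylene groups with two hydrogens each. The carbon-carbon double bond of the ring lies between C5 and C6. C6 bears one hydrogen, and C5 bears the trifluoromethyl group. The ring opens at both nitrogens, and these leave as dinitrogen `[N:1]#[N:9]`, in which N9-N1 rises to a triple bond. The four ring carbons form an open chain, the diene `[CH2:4]=[CH:6][C:5](=[CH2:7])C(F)(F)F`. In it C4-C6 rises to a double bond and C5-C7 rises to a double bond, while C6-C5 drops to a single bond. C4 and C7 are the two methylene ends of that chain. Nothing was optimised in a solvent model: the gas-phase geometries are kept, and the energy in such a model is computed on them as they are; one level serves throughout, B3LYP-D3(BJ)/def2-SVP, and the energies are electronic; the zero of every barrier is the reactant at its lowest located minimum. In a conductor-like polarizable continuum model of acetonitrile this step's barrier is 11.8 kcal/mol; in the SMD (solvation model based on density) continuum model of acetonitrile it is 12.6 kcal/mol, and the shift is +0.8 kcal/mol. With 345 steps of this class counted, a median shift of +0.7 kcal/mol is found, and a span of +0.5 kcal/mol to +0.9 kcal/mol for eight of ten; this step is one of the counted; it lies within that span. As for a further step of this class, the barrier in the SMD model of acetonitrile is estimated as the one in the conductor-like model of acetonitrile plus 0.7 kcal/mol; the margin on that is 0.2 kcal/mol, the span's greatest distance from the median; what the margin covers is the shift's spread among the counted steps, not a model's error. This step's barrier by the rule is 11.8 kcal/mol plus 0.7 kcal/mol, which is 12.5 kcal/mol; in the SMD model of acetonitrile the calculation finds 12.6 kcal/mol, and that leaves 0.1 kcal/mol, inside the margin; had nothing been added, 0.8 kcal/mol would lie between the two.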